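Look at the step as drawn, and read off what sits on the atoms that react: `CC(C)[N:5]=[N+:6]=[N-:7].C[C:2]1=[CH:8]C1>>CC(C)[N:5]1[N:6]=[N:7][C@@H:8]2C[C@:2]12C`. What does N5 carry? An isopropyl group, joined through its central carbon, and that carbon bears two methyl groups. What do N6 and N7 carry? No group at all: N6 is the middle atom of the nitrogen chain, with a formal plus charge, and N7 is its bare end, with a formal minus charge. Now the other molecule. It is a three-membered ring of carbons with one double bond, C2-C8. C2 bears a methyl group, C8 bears one hydrogen, and the third ring atom is a methylene carbon joined to both of them.

As drawn, from left to right, this step is a 1,3-dipolar cycloaddition of an azide to an alkene.

Which atoms meet? Compare the two sides of the arrow. In the product N5 is bonded to C2, so the N5-C2 bond forms, and N7 is bonded to C8, so the N7-C8 bond forms. Those are the two new bonds, and both ends of the nitrogen chain take part. What happens to the bonds already there? N5-N6, drawn double in the azide, drops to a single bond. C2-C8 drops to a single bond as well. N6-N7 is drawn double on both sides of the arrow. No bond breaks as drawn.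

What does the product look like? N5, N6, N7, C8 and C2 make up one five-membered ring. The three-membered ring stays, now with no double bond, and it shares C2-C8 with the new ring. The formal charges are gone. N5 keeps its isopropyl group, and C2 keeps its methyl group, so C2 now carries four carbon or nitrogen neighbours: N5, C8, the methylene carbon and the methyl carbon. C8 keeps its hydrogen. The alkene carbon with the methyl group binds the nitrogen with the isopropyl group, and the carbon with the hydrogen binds the bare nitrogen. The product is drawn with a fixed configuration at both C2 and C8. At the saddle point, the reacting atoms form a ring of five atoms. How far along the path does that saddle point stand?

A bond's progress is the share made of its change in Wiberg bond order from end to end of the path; the energies, electronic, in the gas phase, at B3LYP-D3(BJ)/def2-SVP, count from the complex of the two partners. 14.0 kcal/mol is the barrier, -46.9 kcal/mol the reaction energy. The saddle point has N5-C2 at 2.24 Å (bond order 0.24) and N7-C8 at 2.24 Å (bond order 0.28).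

The 434 steps of its class, computed alike, have a median of 35% for how far the two forming bonds have come at the saddle point, and eight of ten lie between 26% and 39%; here it is 25% on the mean: this step lies at the lower edge of that span, within a point of its end. These steps split at their median reaction energy, -21.0 kcal/mol: the more downhill half has its saddle points at a median of 34%, the other half at 37%: in this class the bonds have come less far at the saddle points of the more downhill steps; this step is of the more downhill half. Its class beside two others computed alike, in the order of their median reaction energies; each gives that median and the median of how far the bonds have come at the saddle points: 166 steps of the kind a 1,3-dipolar cycloaddition of a nitrile ylide to an alkene: -61.9 kcal/mol, 23%; this step's own class, 434 steps: -21.0 kcal/mol, 35%; 508 steps of the kind a [1,5]-sigmatropic hydrogen shift: -3.4 kcal/mol, 49%. In this step's class the bonds have come within 9 points of the class's median in eight of ten or more of the steps: so much to allow for on a next step of the class; less far the more downhill that next step is. At the more reliable ωB97M-V/def2-TZVP the median reaction energy for the 1,3-dipolar cycloaddition of a nitrile ylide to an alkene would be about -70 kcal/mol in place of -61.9 kcal/mol.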